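Given the reaction `COc1ccc(/[N:3]=[CH:8]/[C:6](C)=[N+:4]=[N-:1])cc1>>COc1ccc(-[n:3]2[cH:8][c:6](C)[n:4][n:1]2)cc1`, which bonds change in this step, and how high is its barrier?

N3 carries a phenyl ring with a methoxy group para to the attachment point, and a double bond joins N3 to C8. C8 carries one hydrogen and a single bond to C6. C6 carries a methyl group and is the carbon of the diazo group. N4 is the central nitrogen of that group and bears the formal positive charge, while N1 is the terminal nitrogen and bears the formal negative charge. The reactant is thus an open chain of five atoms, N3, C8, C6, N4 and N1, with an imine at one end and a diazo group at the other. The methyl group, the hydrogen and the aryl ring stay on the atoms that carry them in the product as well: C6, C8 and N3.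

The product has the same atoms and the same formula, so nothing leaves and the step is an isomerisation. Its five chain atoms now form a triazole ring, and it carries no formal charges. N3 has three neighbours in the product, the aryl carbon, C8 and N1, and N1 has two, N3 and N4. The two ends of the chain are thus joined: N3-N1 forms, and this new bond closes the ring. It is the one bond that forms, and no bond breaks as drawn. Written with alternating bonds, the ring shows C8-C6 and N4-N1 as double bonds and N3-C8 and C6-N4 as single bonds. So C8-C6 rises to a double bond, and N3-C8 and C6-N4 drop to single bonds. N4-N1 is drawn double on both sides. What does it cost to reach the saddle point of this closure?

Energies are electronic, at B3LYP-D3(BJ)/def2-SVP; the barrier is counted from the minimum at the reactant end of the path; each number in a solvent rests on single points at the gas-phase geometries and is set against the gas phase; 0.5 kcal/mol or less counts as about the same. The calculation finds a barrier of 6.6 kcal/mol in the gas phase for this closure. In acetonitrile the conductor-like model raises the barrier by 0.7 kcal/mol and SMD raises it by 0.1 kcal/mol: the second counts as about the same as in the gas phase. In toluene the conductor-like model raises the barrier by 0.4 kcal/mol and SMD lowers it by 0.3 kcal/mol: both count as about the same as in the gas phase. Between the two solvents in the conductor-like model the barrier differs by 0.3 kcal/mol, which counts as about the same. By charge is meant the IAO charge. The labelled atoms are the imine nitrogen N3, the imine carbon C8, the diazo carbon C6 and the diazo nitrogens N4 and N1; at them N3-N1 forms, C8-C6 rises to a double bond, N3-C8 and C6-N4 drop to single bonds, and N4-N1 changes in computed bond order. The labelled atoms bear 0.24 e less charge, whatever its sign, at the transition state than at the reactant end of the path. Take 100 steps computed alike whose labelled atoms bear over 0.10 e less charge, signs aside, at the transition state: acetonitrile in the conductor-like model lowers the barrier in 31 of them, leaves it about the same in 36 and raises it in 33; this step is among the 33 with the higher barrier; in SMD acetonitrile leaves this step's barrier about the same.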